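On seeing `C/[N+:4]([CH2-:1])=[CH:6]\C.CC(C)[C:5]#[C:3]C>>CC(C)[C:5]1=[C:3](C)[C@@H:6](C)[N:4](C)[CH2:1]1`, the forecaster judged the ylide on the left to be very reactive. Its occupied frontier orbital should lie high.

The step drawn here, read from left to right, is a 1,3-dipolar cycloaddition of an azomethine ylide to an alkyne. Partner A is `[CH2-:1]/[N+:4](C)=[CH:6]/C`, which bears C1, N4 and C6, and partner B is `C[C:3]#[C:5]C(C)C`, which bears C3 and C5.

What do the drawn structures settle? N4 bears a methyl group and the formal positive charge, C1 is a bare methylene with the formal negative charge, and C6 carries a methyl group. In partner B, C3 carries a methyl group and C5 an isopropyl group. C6-C3 and C1-C5 are the two new bonds, C6-N4 drops to a single bond, and C3-C5 ends as a double bond. The product is a five-membered ring with one nitrogen.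

How high should the barrier be? The forecaster judged the dialkyl alkyne of partner B to be unactivated. It expected a gap between the frontier orbitals that would not be small. Some cost should come from the isopropyl group on C5; a further cost should come from pairing two substituted carbons at C6-C3. The forecaster reasoned from these costs to a figure for the barrier.

How long should the two forming bonds be at the saddle point? The forecaster reasoned that the methylene end C1 would be the more nucleophilic and the less substituted end of the ylide. It expected C1-C5 to be the shorter of the two and C6-C3 the longer.

What should the transition state look like? The forecaster expected a strongly exothermic step that turns two pi bonds into two sigma bonds. It concluded that the transition state should be early, with both forming bonds still long.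

What does the calculation give for the climb? Here the level is ωB97M-V/def2-TZVP//B3LYP-D3(BJ)/def2-SVP in the gas phase, energies are told in electronic energy with zero-point energy and a barrier is measured from the complex of the two partners, save where something else is named. The path has a single stage. The calculation gives a 6.1 kcal/mol barrier in electronic energy with zero-point energy above the complex of the two partners at ωB97M-V/def2-TZVP//B3LYP-D3(BJ)/def2-SVP in the gas phase. The blind forecast of 13.0 kcal/mol for the barrier in electronic energy with zero-point energy above the complex of the two partners at ωB97M-V/def2-TZVP//B3LYP-D3(BJ)/def2-SVP in the gas phase turned out 6.9 kcal/mol too high.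

What goes into that climb? On reshaping the partners, the electronic distortion energy of partner B at B3LYP-D3(BJ)/def2-SVP in the gas phase, 7.4 kcal/mol, is larger than that of partner A, 3.8 kcal/mol. Against that stands an electronic interaction energy of -12.7 kcal/mol between the two distorted partners at the transition state at B3LYP-D3(BJ)/def2-SVP in the gas phase. On the frontier orbitals, the gap from the HOMO of partner B to the LUMO of partner A at B3LYP-D3(BJ)/def2-SVP, 6.9 eV, is larger than the gap from the HOMO of partner A to the LUMO of partner B at B3LYP-D3(BJ)/def2-SVP, 5.1 eV.

Now the two forming bonds at the saddle point. The optimised structure has a C1-C5 distance of 2.51 Å at the transition state. The forecast of 2.22 Å for C1-C5 turned out 0.29 Å too short. The other new bond shows a C6-C3 distance of 2.58 Å. The forecast of 2.38 Å for C6-C3 turned out 0.20 Å too short.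

Last comes the look of the transition state. By bond order is meant the Wiberg bond order in the IAO basis, by charge the IAO charge, at B3LYP-D3(BJ)/def2-SVP. Over the whole path the calculation arrives at a reaction energy that comes to -73.8 kcal/mol in electronic energy with zero-point energy between the minima at the two ends of the path at ωB97M-V/def2-TZVP//B3LYP-D3(BJ)/def2-SVP in the gas phase. The ring bonds of the product end show a C6-C3 distance of 1.53 Å at the product end of the path and a C1-C5 distance of 1.52 Å. The saddle point carries a C6-C3 bond order of 0.17 at the transition state and a C1-C5 bond order of 0.19. Within partner A it has a C6-N4 bond order of 1.35 and a C1-N4 bond order of 1.32, and within partner B it has a C3-C5 bond order of 2.60. The two forming bonds have made 18% of their change in bond order on average. The blind forecast that the transition state would be early holds: the transition state is early.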